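Start with me at the reactant end of the path, where every bond is still as drawn on the left of this reaction: `c1ccc([C:1]#[N+:3][S-:8])cc1.C[C:7](C=O)=[CH2:6]>>C[C@:7]1(C=O)[C:1](c2ccccc2)=[N:3][S:8][CH2:6]1`. You have two molecules in front of you. One is `c1ccc([C:1]#[N+:3][S-:8])cc1`: C1 carries a phenyl ring and is triple-bonded to N3, and N3 is bonded to S8. You can read the formal charges straight off it, plus on N3 and minus on S8. The other is `C[C:7](C=O)=[CH2:6]`: C7 carries a methyl group and an aldehyde group and is double-bonded to C6, the methylene end.

What kind of step is this? As drawn, from left to right, this step is a 1,3-dipolar cycloaddition of a nitrile sulfide to an alkene.

Now compare that with the right-hand side, `C[C@@:7]1(C=O)[CH2:6][S:8][N:3]=[C:1]1c1ccccc1`. Its ring has five members: three carbons, one nitrogen and one sulfur. Take the ring in order: C7, C1, N3, S8, C6, and back to C7. Trace it and you see what has to happen. Two bonds form: C1-C7 and S8-C6. C7-C6 drops to a single bond. C1-N3, triple on the left, is drawn double on the right. The methyl and aldehyde groups stay on C7, and the phenyl ring stays on C1. C6 keeps its two hydrogens, and C7 carries no hydrogen on either side. The drawing on the right carries no formal charges.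

Now we walk along the path, and you need two conventions for that. Unless the sentence names something else, read every energy as electronic energy at B3LYP-D3(BJ)/def2-SVP in the gas phase and every barrier as measured from the complex of the two partners. The charges are IAO charges and the bond orders are of Wiberg's kind, in the IAO basis.

Put your eye on C1-C7 and S8-C6 in the calculated path. 27% into the stretch of the path in which the bonds change, the electronic energy at B3LYP-D3(BJ)/def2-SVP in the gas phase stands at 8.6 kcal/mol above the complex of the two partners; C1-C7 is 2.66 Å long (bond order 0.07), S8-C6 is 2.66 Å long (0.19).

Where does the transition state lie? The transition state is reached at 49% of the stretch of the path in which the bonds change.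

How high is it? The calculation gives a barrier of 12.4 kcal/mol at B3LYP-D3(BJ)/def2-SVP in the gas phase, in electronic energy, above the complex of the two partners. Beside it stands a barrier of 13.4 kcal/mol at ωB97M-V/def2-TZVP//B3LYP-D3(BJ)/def2-SVP in the gas phase, in electronic energy, above the complex of the two partners.

How far have the bond changes come there? Judged by how far the bond changes have come at the transition state, 34% on average (under 40% early, over 60% late), the transition state is early; the per cent of the stretch says where it lies on the way, which is another measure. Along the path the bonds change in one stage.

Now take the other side of the transition state and look again at C1-C7 and S8-C6. 99% into the stretch of the path in which the bonds change, the electronic energy at B3LYP-D3(BJ)/def2-SVP in the gas phase stands at 17.2 kcal/mol below the complex of the two partners; C1-C7 is 1.65 Å long (bond order 0.87), S8-C6 is 1.93 Å long (0.93).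

At 99% of that stretch the path is not yet at its end: the energy there lies 10.1 kcal/mol above the minimum at the product end of the path. For the step as a whole, the calculation finds a reaction energy of -27.3 kcal/mol at B3LYP-D3(BJ)/def2-SVP in the gas phase, in electronic energy, between the minima at the two ends of the path. On the same geometries the more reliable ωB97M-V/def2-TZVP gives this step a reaction energy of -38.3 kcal/mol.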